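All the forecaster could see was the drawn structures and which bonds change; it had no number from the calculation, neither an energy nor a length. The step as drawn is `O=C(CCCCNc1c([S@@:6]([CH2:3][CH:1]=[CH2:7])=[O:5])c(=O)c1=O)Nc1ccccc1>>c1cc(ccc1)NC(CCCCNc1c([S:6][O:5][CH2:7][CH:1]=[CH2:3])c(=O)c1=O)=O`. The reaction is a [2,3]-sigmatropic shift of an allyl sulfoxide.

In the reactant S6 carries O5, the allyl group through C3, and a carbon of a ring. C3 is joined to C1, and C1 is joined to C7 by a double bond. In the product O5 stands between S6 and C7, and the double bond lies between C1 and C3. So C7-O5 forms and C3-S6 breaks. The ring is four-membered in both structures, with two ketone groups and an amino chain that ends in an amide.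

The forecaster reasoned that the sulfur-carbon bond to the allyl group was weak. It thought the sulfoxide oxygen was strongly polarized and nucleophilic. The forecaster judged the ring on sulfur to be strongly electron-poor. It expected that ring to stabilize a partial negative charge on sulfur and to lower the barrier slightly. The forecaster also reasoned that the oxygen would be less nucleophilic, and it thought this would offset part of the gain. The long amide tail should matter little. For the geometry, the forecaster pictured the breaking bond as strongly stretched. It argued that the large radius of sulfur would govern the length of C3-S6. It expected the forming bond C7-O5 to be long as well.

Now for the numbers. The energies and coordinates come from OrbMol v2, which is a neural network potential. Throughout, gas-phase electronic energy is meant, counted from the path's first minimum.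

How high is the step? The saddle point stands at a barrier of 22.8 kcal/mol. The blind guess of 21.0 kcal/mol for the barrier turned out 1.8 kcal/mol too low. The balance between reactant and product is a -0.1 kcal/mol reaction energy from the first minimum to the last. The path began from a single starting conformer.

Next comes the geometry, and with it the question of how far each bond has changed. Here GFN2-xTB gave the Wiberg bond orders. Between the two drawn structures S6-O5 becomes a single bond, C1-C3 becomes a double bond and C7-C1 turns into a single bond. The saddle point has a bond order of 1.56 for S6-O5 in the transition structure, a bond order of 1.49 for C1-C3 and a bond order of 1.45 for C7-C1.

What about the forming bond? The saddle point shows a bond order of 0.33 for C7-O5. The product has a C7-O5 distance of 1.45 Å at the product end, and the saddle point has a C7-O5 length of 2.02 Å at the saddle point. The forecast of 2.05 Å for C7-O5 came out 0.03 Å too long.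

That leaves the breaking bond. The saddle point shows a bond order of 0.34 for C3-S6. The reactant has C3-S6 at 1.83 Å at the reactant end, and the saddle point has C3-S6 at 2.39 Å in the transition state. The guess of 2.35 Å for C3-S6 ended up 0.04 Å too short. The potential approximates ωB97M-V with def2-TZVPD. The energy of the saddle point was lowered by three tenths of a kcal/mol, to agree with DFT on like steps. The sign of the gas-phase reaction energy is no guide to solution, where an allylic sulfoxide is as a rule favoured over its sulfenate, though less so with an electron-poor ring on sulfur.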